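`C/[C:4](=[CH:2]/[C:5](C(F)(F)F)=[O:3])[O:1][C:8](=O)c1ccccc1F>>C[C:4](/[CH:2]=[C:5](/C(F)(F)F)[O:3][C:8](=O)c1ccccc1F)=[O:1]`

`CC(=O)OC[C:8](=O)[O:1]/[C:4](C)=[CH:2]\[C:5](C(F)(F)F)=[O:3]>>CC(=O)OC[C:8](=O)[O:3]/[C:5](C(F)(F)F)=[CH:2]\[C:4](C)=[O:1]`

The pair shown is made of two reactions of a single class: from left to right as drawn, a 1,5-shift of an acyl group between the two oxygens of an enol ester of a 1,3-dicarbonyl compound each time.

Both reactions share one five-atom stretch, O1, C4, C2, C5 and O3, with a methyl group on C4, a trifluoromethyl group on C5 and a single hydrogen on C2, and both have an acyl carbon, C8, with its own carbonyl oxygen. On the left-hand side of each reaction, the acyl group is bonded through C8 to O1, and O3 is the carbonyl oxygen of the ketone at C5. On the right-hand side, the acyl group is bonded through C8 to O3, and O1 is the carbonyl oxygen of the ketone at C4. The right-hand side has the new O3-C8 bond, and the O1-C8 bond is gone. In the same change, C2-C4 drops to a single bond and C5-C2 rises to a double bond, while C4-O1 rises to a double bond and O3-C5 drops to a single bond.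

The one group that differs is the group on C8. In the 2-fluorophenyl member it is a benzene ring, joined to C8 through one ring carbon, with fluorine on the neighbouring ring carbon. In the acetoxymethyl member it is a methylene carbon, joined to C8 and carrying the oxygen of an acetate group. C8 is one of the atoms whose bonds change, and the group stands directly on it on both sides: two bonds from O1 on the left-hand side, two bonds from O3 on the right-hand side. The fluorine and the acetate group stand beyond the carbon attached to C8.

Structures are not part of the comparison: reactants and products are those of B3LYP-D3(BJ)/def2-SVP, and so are the harmonic frequencies; right-hand side less left-hand side, taken between the reactant and the product, each at its lowest located minimum: that is either member's reaction energy; only the kind of energy changes; level and medium stay B3LYP-D3(BJ)/def2-SVP and the gas phase; a difference of 1.0 kcal/mol or less is too close to call; above that, the lower reaction energy is the more negative or less positive one; zero-point correction means adding, for each molecule, the energy that its harmonic vibrations keep at absolute zero.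

The reaction energies in electronic energy are 0.6 kcal/mol (the 2-fluorophenyl member) and -0.8 kcal/mol (the acetoxymethyl member); the acetoxymethyl member's reaction energy is the lower of the two, by 1.4 kcal/mol.

In the zero-point-corrected energy the 2-fluorophenyl member shows a reaction energy of 0.4 kcal/mol, the acetoxymethyl member one of -1.2 kcal/mol: the acetoxymethyl member is lower in reaction energy by 1.6 kcal/mol.

Run the acetoxymethyl member's reaction forwards and the 2-fluorophenyl member's backwards, on paper: the energy of that exchange is the acetoxymethyl member's reaction energy less the 2-fluorophenyl member's.

As the kind of energy changes, the 2-fluorophenyl member's reaction energy shifts by -0.2 kcal/mol, the acetoxymethyl member's by -0.4 kcal/mol: the difference goes from -1.4 kcal/mol to -1.6 kcal/mol, a change of 0.2 kcal/mol.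

From 224 reactions of this class 294 pairs were formed and counted: one reaction energy shifts by 0.3 kcal/mol and a pair's difference by 0.1 kcal/mol (median sizes); in eight pairs out of ten the difference changes by 0.3 kcal/mol at most; a lower member is named in electronic energy in 76 pairs; in the zero-point-corrected energy that member stays lower in 69, gives way in none, and the call is too close in 7; this pair was itself counted.

Given a further pair from this class, estimate the difference in the zero-point-corrected energy by the one in electronic energy; eight times out of ten the two lie within 0.3 kcal/mol; of the 76 ranked pairs the ranking survives in 69; the 0.1 kcal/mol of a difference compares with 0.3 kcal/mol for a reaction energy on its own: at least double; the accuracy of the harmonic treatment is not what these counts test.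

Carried over unchanged, this pair's difference would be off by 0.2 kcal/mol, within the 0.3 kcal/mol allowed; in electronic energy as in the zero-point-corrected energy, the lower reaction energy belongs to the acetoxymethyl member.

How often such an estimate holds was counted on some computed cases of the class; for further cases it may hold less often.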